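You have two bonds to make and one to break in `Clc1ccccc1[C:7](c1ccccc1Cl)=[O+:1][O-:8].[NH3:4]>>Clc1ccccc1[C:7](c1ccccc1Cl)([O:1][OH:8])[NH2:4]`: C7-N4 and O8-H4 form, and N4-H4 breaks. As drawn, from left to right, this step is an addition of an N-H bond across a carbonyl oxide. Partner A is `[O-:8][O+:1]=[C:7](c1ccccc1Cl)c1ccccc1Cl`, which bears O1, C7 and O8, and partner B is `[NH3:4]`, which bears N4 and H4.

Now read the drawing of partner A. C7 carries two aryl rings, each with its chlorine on the ring carbon beside the one bonded to C7. C7 is double-bonded to O1, which bears a formal positive charge and is joined to O8, which bears a formal negative charge. In the product, C7 holds N4 and O1 as well as both rings, O8 holds the former H4, and C7-O1 drops to a single bond. What does the structure at the saddle point look like?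

The optimised structure has lengths of 1.99 Å for C7-N4 and 1.70 Å for O8-H4 and 1.06 Å for N4-H4 at the transition state. For comparison, the new bonds end up with C7-N4 at 1.46 Å at the product end of the path and O8-H4 at 0.99 Å, and the bond to be broken starts with N4-H4 at 1.03 Å at the reactant end of the path.

By bond order is meant the Wiberg bond order in the IAO basis, by charge the IAO charge, at B3LYP-D3(BJ)/def2-SVP. With that settled, how far has each bond come? The saddle point carries a bond order of 0.43 for C7-N4 at the transition state, a bond order of 0.15 for O8-H4 and a bond order of 0.76 for N4-H4. C7-N4 has made 42% of its change in bond order. On the hydrogen's side, O8-H4 has made 16% of its change in bond order, and N4-H4 has made 17% of its change in bond order. Do the two bonds at H4 move as a pair? Along the path O8-H4 and N4-H4 change together. Where does the saddle point lie between reactant and product? The three forming and breaking bonds have made 25% of their change in bond order on average at the transition state, and the saddle point is early.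

Which partner gives electrons? Partner B has given up 0.26 e of charge at the transition state, and partner A has taken up 0.26 e of charge at the transition state. Look at the orbitals too: the gap from the HOMO of partner A to the LUMO of partner B at B3LYP-D3(BJ)/def2-SVP, 7.5 eV, is larger than the gap from the HOMO of partner B to the LUMO of partner A at B3LYP-D3(BJ)/def2-SVP, 4.1 eV.

Now you can ask how high the step is. Unless something else is named, barriers are counted from the separated molecules and given in electronic energy, in the gas phase, at ωB97M-V/def2-TZVP//B3LYP-D3(BJ)/def2-SVP. The calculation gives a barrier of -2.1 kcal/mol above the separated molecules, in electronic energy at ωB97M-V/def2-TZVP//B3LYP-D3(BJ)/def2-SVP in the gas phase. Beside it stands a barrier of 6.4 kcal/mol above the complex of the two partners, in electronic energy at ωB97M-V/def2-TZVP//B3LYP-D3(BJ)/def2-SVP in the gas phase. The separated molecules first bind to a complex that lies 8.5 kcal/mol below them; the saddle point lies above that complex and below the separated molecules: hence the minus sign.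

What does it cost to bend each partner into shape? The electronic distortion energy of partner A at B3LYP-D3(BJ)/def2-SVP in the gas phase, 16.6 kcal/mol, is larger than that of partner B, 3.1 kcal/mol. And the contact between the two? Here you find an electronic interaction energy of -23.4 kcal/mol between the two distorted partners at the transition state at B3LYP-D3(BJ)/def2-SVP in the gas phase.

Where does the step end? For the product `NC(OO)(c1ccccc1Cl)c1ccccc1Cl`, the calculation arrives at a -42.7 kcal/mol reaction energy between the separate, relaxed molecules of the two sides, in electronic energy at ωB97M-V/def2-TZVP//B3LYP-D3(BJ)/def2-SVP in the gas phase.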